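`CC[CH:8]=[N+:6]=[N-:1].FC(F)[C:4]#[CH:2]>>CC[C@H:8]1[N:6]=[N:1][C:4](C(F)F)=[CH:2]1`

`CC[CH:8]=[N+:6]=[N-:1].c1coc([C:4]#[CH:2])n1>>CC[C@@H:8]1[N:6]=[N:1][C:4](c2ncco2)=[CH:2]1`

The two reactions shown share their class: either one, taken from left to right as drawn, is a 1,3-dipolar cycloaddition of a diazo compound to an alkyne.

One swap separates the two reactions: the group on C4 is difluoromethyl in the difluoromethyl member and an oxazol-2-yl ring in the oxazol-2-yl member. Left-hand side, each member: two separate molecules. One is a diazo compound, with an ethyl group and a hydrogen on C8 and the chain C8, N6, N1. The other is a terminal alkyne, with hydrogen on C2 and the varied group on C4. N6 carries a formal plus charge, N1 a formal minus charge. Right-hand side, each member: one neutral molecule, a five-membered ring of C8, N6, N1, C4 and C2. Two bonds are new there, C8-C2 and N1-C4, and they close the ring. C8-N6 drops to a single bond, and C2-C4 drops from triple to double. Note for later: the varied group sits directly on C4, an atom whose bonds change, on both sides. On the left C4 is an alkyne carbon; on the right it is a ring carbon bonded to N1 and C2. The difluoromethyl group joins C4 through its own carbon, which holds two fluorines and a hydrogen. The oxazol-2-yl group joins through the ring carbon between its oxygen and its nitrogen, and those two heteroatoms stand one atom further off.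

Only the level changes; the reaction energies stay electronic and in the gas phase; reactants and products keep the structures optimised at B3LYP-D3(BJ)/def2-SVP, at whichever level their energy is computed; both reaction energies are defined alike: the difference between the separate, relaxed molecules of the two sides, with the left-hand side subtracted; reaction energies are ranked with their signs, the more negative being the lower, and not ranked at 1.0 kcal/mol or less apart.

At B3LYP-D3(BJ)/def2-SVP, -60.3 kcal/mol is computed as the reaction energy of the difluoromethyl member, -59.2 kcal/mol as that of the oxazol-2-yl member; the difference comes to 1.1 kcal/mol, and the lower value belongs to the difluoromethyl member.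

Taken at B3LYP-D3(BJ)/def2-TZVP, the reaction energy is -54.8 kcal/mol in the difluoromethyl member's case and -53.9 kcal/mol in the oxazol-2-yl member's: too close to call, the difference being 0.9 kcal/mol.

The difference, the oxazol-2-yl member's reaction energy less the difluoromethyl member's, is what a formal exchange would cost or give: the oxazol-2-yl member's reaction forwards together with the difluoromethyl member's backwards.

The shifts from B3LYP-D3(BJ)/def2-SVP to B3LYP-D3(BJ)/def2-TZVP are +5.5 kcal/mol (the difluoromethyl member) and +5.3 kcal/mol (the oxazol-2-yl member); with its sign, the difference is +1.1 kcal/mol before and +0.9 kcal/mol after the change, 0.2 kcal/mol apart.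

For 329 pairs from 315 reactions of the class, the median shift of a reaction energy is 5.2 kcal/mol in size, the median change of a difference 0.6 kcal/mol; eight in ten differences change by 1.2 kcal/mol or less; ranking is possible at B3LYP-D3(BJ)/def2-SVP for 261 pairs: at B3LYP-D3(BJ)/def2-TZVP the ranking comes out the same in 228, opposite in 3, too close to call in 30; that count includes this pair.

In the case of one more pair from this class, no correction is applied: the difference at B3LYP-D3(BJ)/def2-SVP is taken over at B3LYP-D3(BJ)/def2-TZVP, and eight times out of ten that misses by 1.2 kcal/mol or less; the ranking is kept in 228 of 261 ranked pairs; single reaction energies are shifted at least twice as much, 5.2 kcal/mol against 0.6 kcal/mol in the median; the 1.2 kcal/mol reflects how the differences scatter, not how accurate either level is.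

This pair: a change of 0.2 kcal/mol in the difference, within the 1.2 kcal/mol that covers eight pairs in ten; and a ranking is possible at B3LYP-D3(BJ)/def2-SVP (the difluoromethyl member lower) but not at B3LYP-D3(BJ)/def2-TZVP.

How often such an estimate holds was counted on some computed cases of the class; for further cases it may hold less often.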